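Let us put the step on the board: `N(C[c:1]1[cH:9][c:8](OC(N(C)CC)=O)ccc1)C(c1oc2c(c(c1)=O)cccc2)=O.[CH3:2]>>O=C(c1cc(c2ccccc2o1)=O)NC[C:1]1=CC=C[C:8]([C@@H:9]1[CH3:2])OC(N(C)CC)=O`. The forecaster reasoned that the singly occupied orbital of the methyl radical would attack C9 and make that carbon tetrahedral. As drawn, the step is an attack of a small carbon radical on a ring carbon of a six-membered aromatic ring.

We can read the neighbourhood off the drawing. C9 bears a hydrogen and stands between C8, which carries the carbamate oxygen, and C1, which carries the methylene of the amide side chain. In the product C9 bears the new methyl carbon C2 beside its hydrogen, and the unpaired electron is drawn on C8. C8-C9 and C1-C9 are drawn there as single bonds.

The forecaster reasoned that the ring would trade its aromatic character for a carbon-carbon sigma bond. Such a moderately exothermic step should have an early transition state with a long forming bond. The forecaster judged that the oxygen on C8 and the alkyl group on C1 would each give slight stabilization. Those effects should be small at an early transition state. The forecaster assumed that the small methyl radical would pay only a small penalty for attacking between two substituents. The distant chromone amide should not affect the barrier much. Polar effects should be weak for a nearly neutral radical. The forecaster concluded that the barrier should lie close to that for methyl addition to plain benzene. As a purely electronic quantity it should sit somewhat below the usual activation enthalpy. The forming bond should have the length typical of methyl additions to arenes, shortened very slightly by the flanking groups.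

We turn to the calculation: counting starts at the isolated molecules, in gas-phase electronic energy. Behind the energies and structures stands a neural network potential, OrbMol v2.

For the height of the climb we have a barrier that comes to 7.1 kcal/mol. The blind guess of 8.0 kcal/mol for the barrier ended up 0.9 kcal/mol too high. Beside it stands a reaction energy of -18.6 kcal/mol between the separated, relaxed molecules of both sides. The path was followed from a single starting conformer.

Now the geometry, beginning with the two ring bonds at C9. The optimised structures give C8-C9 of length 1.38 Å at the start of the path and a C1-C9 distance of 1.39 Å in the path's first minimum. Next we have C8-C9 of length 1.41 Å at the transition state and a C1-C9 distance of 1.42 Å in the transition structure. Then come a C8-C9 distance of 1.49 Å at the product end, a C1-C9 distance of 1.50 Å at the path's product end and a C9-C2 distance of 1.55 Å at the path's product end. For the new bond at the transition state, the computed structure has C9-C2 of length 2.18 Å at the transition state. The guess of 2.28 Å for C9-C2 proved 0.10 Å too long. The potential imitates ωB97M-V/def2-TZVPD. The energy of the separated reactants was raised by four tenths of a kcal/mol, a shift fitted to DFT on related steps.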